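How far does the barrier of this step depend on the calculation behind it, and what should I allow for on the next step of its kind?

Let us read the drawing: `Br/[CH:2]=[CH:7]/[CH:8]=[CH2:3].C[N:4]=[O:9]>>C[N:4]1[C@H:2](Br)[CH:7]=[CH:8][CH2:3][O:9]1`. On the carbon chain, a bromine atom and one hydrogen sit on C2, and its neighbour C7 carries one hydrogen. At the other end of the chain, C3 is a methylene end with two hydrogens, and its neighbour C8 carries one hydrogen. On the other molecule, a methyl group sits on N4, and O9 carries no group at all.

As drawn, from left to right, this step is a hetero-Diels-Alder reaction of a diene with a heterodienophile.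

Now take each molecule in turn. The diene `[CH2:3]=[CH:8]/[CH:7]=[CH:2]/Br` is a chain of four carbons in the sequence C2, C7, C8, C3, with a bromine atom at one end. The heterodienophile `CN=O` is nitrosomethane, whose nitrogen and oxygen are joined by a double bond.

Next, the bonds. Two bonds form: C2-N4 joins the bromine-bearing carbon to the nitrogen, and C3-O9 joins the methylene end to the oxygen. C2-C7 drops to a single bond, and so does C8-C3. N4-O9 drops to a single bond as well, while C7-C8 rises to a double bond. At the saddle point, the reacting atoms form a ring of six atoms, and the arrangement is exo.

What is new in the product `C[N:4]1[O:9][CH2:3][CH:8]=[CH:7][C@H:2]1Br` is a six-membered ring with nitrogen and oxygen as neighbours. C2 is now a stereocentre bearing bromine and hydrogen, N4 keeps its methyl group, and C3 is a methylene group on oxygen.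

Both barriers are electronic energies in the gas phase, counted from the separated molecules, on geometries from B3LYP-D3(BJ)/def2-SVP.

Between B3LYP/def2-SVP and B3LYP-D3(BJ)/def2-SVP this step's barrier moves by -7.1 kcal/mol: from 19.3 kcal/mol to 12.2 kcal/mol.

The 638 steps of its class computed alike show -7.2 kcal/mol in the median for that change, eight of ten between -8.9 kcal/mol and -6.0 kcal/mol: this step lies inside that span.

The barrier at B3LYP/def2-SVP with the class's median added came within 1.7 kcal/mol of the barrier at B3LYP-D3(BJ)/def2-SVP in eight of ten or more of these steps: allow for as much on a next step of the class.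

This step's own sum, 12.1 kcal/mol, misses its barrier at B3LYP-D3(BJ)/def2-SVP by 0.1 kcal/mol: within the allowance. With the geometries unchanged, a better level, ωB97M-V/def2-TZVP, gives this step a barrier of 21.9 kcal/mol.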